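Let us read the drawing before anything else. The reactant is `C[C:5](N[N:8](C)[CH:2]=O)=[O:3]`. C5 is a carbonyl carbon that carries a methyl group, the oxygen O3 and a nitrogen that bears a hydrogen. That nitrogen is joined to N8, and N8 carries a methyl group and the formyl carbon C2. The product is `C[C:5]1([O:3][CH:2]=O)N[N:8]1C`. What has to happen on the way? N8-C5 forms, and with the nitrogen in between it closes a ring of three atoms. C2-O3 forms, and this puts the formyl group on oxygen. N8-C2 breaks. C5-O3 drops to a single bond. The four reacting atoms N8, C5, O3 and C2 make up a ring of four atoms at the transition state.

What would you say from the drawing alone? A forecaster who saw only the structures reasoned that O3 should be a poor nucleophile while it is part of a carbonyl group. It reasoned that O3 could capture C2 only once N8 had attacked C5 and pushed electron density onto the oxygen. So it expected N8-C5 to change before N8-C2. The forecaster pictured a path split in two stages, with ring closure to come first and the shift of the formyl group from nitrogen to oxygen to come second. The forecaster argued that the product should pay for a small ring and for two lost amide groups, so the transition state should come late. The forecaster thought that closing this ring and breaking an amide bond without outside help should cost a great deal, and it named a value for the barrier.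

Now follow the path itself. Two conventions come in here. On the energies, unless something else is named, an energy here is an electronic energy at B3LYP-D3(BJ)/def2-SVP in the gas phase, and a barrier is counted from the minimum at the reactant end of the path. On the bonds, the charges are IAO charges and the bond orders are of Wiberg's kind, in the IAO basis.

Where do the atoms stand at the start of the stretch? Look at the two distances that must close and at the amide bond on N8: 2% into the stretch of the path in which the bonds change, the electronic energy at B3LYP-D3(BJ)/def2-SVP in the gas phase stands at 39.0 kcal/mol above the minimum at the reactant end of the path; N8-C5 is 2.07 Å long (bond order 0.08), C2-O3 is 2.40 Å long (0.03), N8-C2 is 1.40 Å long (1.08).

Next, keep your eye on the formyl carbon, which sits between the nitrogen it is bound to and the oxygen it is going to. Where is the top of the path? The calculation says that the transition state comes at 40% of the stretch of the path in which the bonds change. The climb to that top comes out in the calculation as a barrier of 71.3 kcal/mol in electronic energy above the minimum at the reactant end of the path at B3LYP-D3(BJ)/def2-SVP in the gas phase. On the same geometries the calculation gives a barrier of 65.4 kcal/mol in electronic energy above the minimum at the reactant end of the path at ωB97M-V/def2-TZVP//B3LYP-D3(BJ)/def2-SVP in the gas phase. On the height: the blind forecast of 55.0 kcal/mol for the barrier in electronic energy above the minimum at the reactant end of the path at B3LYP-D3(BJ)/def2-SVP in the gas phase came out 16.3 kcal/mol too low. On the position of the top: the blind forecast that the transition state would be late does not hold: judged by how far the bond changes have come, the transition state is central.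

Now step past the top and look at all three bonds again, this time at C2 between its two partners: 50% into the stretch of the path in which the bonds change, the electronic energy at B3LYP-D3(BJ)/def2-SVP in the gas phase stands at 69.4 kcal/mol above the minimum at the reactant end of the path; N8-C5 is 1.45 Å long (bond order 0.87), C2-O3 is 1.62 Å long (0.65), N8-C2 is 1.78 Å long (0.48).

Do the two new bonds change side by side? The calculation finds that along the path C2-O3 lags behind N8-C5. And the ring closure against the amide bond on N8? On that sequence: the blind forecast that N8-C5 would change before N8-C2 along the path has the numbers leaning in its favour: they put N8-C5 ahead, though not by enough on every measure for a firm call. One question is left, namely how the path as a whole is built. On its shape: the forecast that the path would run in two stages does not hold: along the path the bonds change in one stage.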